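`N#CC[C:3]1=[CH:1][CH2:7][N:8]=[N:4][C@H:2]1c1ccccc1>>N#CC/[C:3]([CH:1]=[CH2:7])=[CH:2]\c1ccccc1.[N:8]#[N:4]`

`CC[C:3]1=[CH:1][CH2:7][N:8]=[N:4][C@H:2]1c1ccccc1>>CC/[C:3]([CH:1]=[CH2:7])=[CH:2]\c1ccccc1.[N:8]#[N:4]`

The two reactions shown share their class: either one, taken from left to right as drawn, is a retro-Diels-Alder loss of dinitrogen from a 3,6-dihydropyridazine to a diene.

The cyanomethyl member carries a cyanomethyl group on C3 where the ethyl member carries an ethyl group, and this is the one change between the two structures. On the left-hand side of each reaction stands one molecule, with a six-membered ring of C3, C1, C7, N8, N4 and C2. The ring holds a C3-C1 double bond and an N4-N8 double bond, and a phenyl group stands on C2. On the right-hand side stand two molecules: an open-chain diene and dinitrogen. The diene consists of a terminal C7-C1 double bond joined to a C3-C2 double bond, with the phenyl group on C2. The dinitrogen molecule is made of N4 and N8. Two bonds break in both members, C7-N8 and C2-N4, and the six-membered ring is gone on the right-hand side. C7-C1 rises to a double bond, and so does C3-C2. C1-C3 drops to a single bond. N4-N8 rises to a triple bond. On the left-hand side the changed group stands on C3, an atom of C1-C3 and C3-C2, and next to C2, which holds C2-N4. On the right-hand side it stands on the same atom, now an inner carbon of the diene and a member of the C3-C2 double bond.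

The reaction energies compared are electronic ones, from the single level B3LYP-D3(BJ)/def2-SVP; structures are not part of the comparison: reactants and products are the gas-phase ones in both media; two reaction energies within 1.0 kcal/mol of each other are too close to call; otherwise the more negative one is named as the lower; for both members the reaction energy is taken between the separate, relaxed molecules of the two sides, right-hand side less left-hand side.

In the gas phase the cyanomethyl member shows a reaction energy of -33.9 kcal/mol, the ethyl member one of -32.7 kcal/mol; the cyanomethyl member's reaction energy is the lower of the two, by 1.2 kcal/mol.

The cyanomethyl member has a reaction energy of -30.8 kcal/mol in a conductor-like polarizable continuum model of acetonitrile, the ethyl member one of -30.0 kcal/mol, 0.8 kcal/mol from each other: no lower member is named.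

The ethyl member's reaction energy less the cyanomethyl member's equals the energy of an exchange on paper, in which the ethyl member's reaction runs forwards and the cyanomethyl member's backwards.

On going from the gas phase to the conductor-like model of acetonitrile the reaction energy of the cyanomethyl member shifts by +3.1 kcal/mol, the one of the ethyl member by +2.7 kcal/mol: the difference goes from +1.2 kcal/mol to +0.8 kcal/mol, a change of 0.4 kcal/mol.

For 315 pairs from 253 reactions of the class, signs aside, the median is 3.2 kcal/mol for a reaction energy's shift and 0.4 kcal/mol for a difference's change, and 0.8 kcal/mol bounds the change in eight pairs out of ten; of 240 pairs with a lower member in the gas phase, that member is still the lower in the conductor-like model of acetonitrile in 221, the other one in 1, and the call is too close in 18; that count includes this pair.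

If the pair is a new one of this class, take the difference as it stands in the gas phase and use that value in the conductor-like model of acetonitrile: eight pairs out of ten stay within 0.8 kcal/mol; the ranking is kept in 221 of 240 ranked pairs; one reaction energy alone shifts by 3.2 kcal/mol in the median, at least double the 0.4 kcal/mol of a difference; the accuracy of the continuum model is not what these counts test.

Held against that rule, this pair's difference changes by 0.4 kcal/mol, within the rule's 0.8 kcal/mol; in the gas phase the lower reaction energy belongs to the cyanomethyl member; in the conductor-like model of acetonitrile the call is too close.

How often such an estimate holds was counted on some computed cases of the class; for further cases it may hold less often.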